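`N#CC/[CH:1]=[S+:7]/[O-:2].C[C:6]#[C:3]Br>>C[C:6]1=[C:3](Br)[O:2][S:7][C@H:1]1CC#N`

`N#CC/[CH:1]=[S+:7]/[O-:2].C[C:6]#[C:3]c1ccoc1>>C[C:6]1=[C:3](c2ccoc2)[O:2][S:7][C@H:1]1CC#N`

One class holds both reactions shown: taken from left to right as drawn, either one is a 1,3-dipolar cycloaddition of a sulfine (a thiocarbonyl oxide) to an alkyne.

The sulfine on the left-hand side is the same molecule in the bromo member and in the 3-furyl member: a cyanomethyl group stands on C1, C1 is doubly bonded to S7, and S7 carries O2, with a formal positive charge on S7 and a formal negative charge on O2. The other molecule on the left-hand side is in each member an alkyne, with a triple bond between C6 and C3 and a methyl group on C6. On the right-hand side of each reaction stands one molecule, a five-membered ring of C1, C6, C3, O2 and S7. That ring has two bonds that the left-hand side lacks, C1-C6 and O2-C3. C1-S7, a double bond on the left, drops to a single bond; C6-C3, a triple bond on the left, is a double bond on the right. The formal charges on S7 and O2 are gone. The one group changed from member to member is the substituent on C3: a bromine atom in the bromo member, a 3-furyl group in the 3-furyl member, joined through a ring carbon. On both sides of each reaction that group sits directly on C3, an atom whose bonds change.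

The structures of reactants and products were optimised once, at B3LYP-D3(BJ)/def2-SVP, and both levels use them; what is compared throughout is the electronic reaction energy in the gas phase; two reaction energies within 1.0 kcal/mol of each other are too close to call; otherwise the more negative one is named as the lower; for both members the reaction energy is taken between the separate, relaxed molecules of the two sides, right-hand side less left-hand side. Taken at B3LYP-D3(BJ)/def2-SVP, the reaction energy is -69.3 kcal/mol in the bromo member's case and -65.5 kcal/mol in the 3-furyl member's; the two differ by 3.8 kcal/mol, with the bromo member the lower. The bromo member's reaction energy at B3LYP-D3(BJ)/def2-TZVP amounts to -51.6 kcal/mol, the 3-furyl member's to -47.1 kcal/mol; the two differ by 4.5 kcal/mol, with the bromo member the lower. Subtracting the bromo member's reaction energy from the 3-furyl member's gives the energy of a formal exchange: the 3-furyl member's reaction forwards, the bromo member's backwards. As the level changes, the bromo member's reaction energy shifts by +17.7 kcal/mol, the 3-furyl member's by +18.4 kcal/mol; with its sign, the difference is +3.8 kcal/mol before and +4.5 kcal/mol after the change, 0.7 kcal/mol apart. For 566 pairs from 461 reactions of the class, a reaction energy shifts by 18.9 kcal/mol in the median, a difference by 0.6 kcal/mol (sizes only); eight in ten differences change by 1.3 kcal/mol at most; for the 435 pairs that can be ranked at B3LYP-D3(BJ)/def2-SVP, the ranking at B3LYP-D3(BJ)/def2-TZVP is the same in 389, reversed in none and too close to call in 46; this pair is part of that count. For a pair of the class that was not counted, the difference at B3LYP-D3(BJ)/def2-TZVP can be put equal to the one at B3LYP-D3(BJ)/def2-SVP, a rule that is off by 1.3 kcal/mol or less eight times out of ten; in 389 of the 435 ranked pairs the lower member stays the same; for a single reaction energy the median shift is 18.9 kcal/mol, two times the difference's 0.6 kcal/mol or more; the accuracy of either level is not what these counts test. In this pair the difference changes by 0.7 kcal/mol, within the rule's 1.3 kcal/mol; and the bromo member keeps the lower reaction energy from B3LYP-D3(BJ)/def2-SVP to B3LYP-D3(BJ)/def2-TZVP.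

How often such an estimate holds was counted on some computed cases of the class; for further cases it may hold less often.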